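`c1c(nc2c(cc(OC)c(c2)OC)n1)[NH:4][C@H:5]1[CH2:7][C@H:9]([CH3:10])[C@H:8]([CH2:6][CH2:3]1)[OH:1]`

The part that moves is the saturated carbon ring C5-C3-C6-C8-C9-C7, closed by the bond from C7 back to C5, in this molecule: `c1c(nc2c(cc(OC)c(c2)OC)n1)[NH:4][C@H:5]1[CH2:7][C@H:9]([CH3:10])[C@H:8]([CH2:6][CH2:3]1)[OH:1]`. C5 carries the amino nitrogen N4, which ties the ring to a dimethoxyquinoxaline, C8 carries the hydroxyl oxygen O1 with its hydrogen H1, and C9 carries the methyl carbon C10. The motion is a cyclohexane ring moving out of its chair. In the chair, N4 on C5 is axial, O1 on C8 is equatorial and C10 on C9 is equatorial. Both geometries and energies were produced by OrbMol v2 (a neural network potential). This note follows the ring from its starting form to the neighbouring minimum. A chair lies at the start and a twist-boat at the end.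

A forecaster saw only the drawing and the motion, and took plain cyclohexane as its baseline. It saw the axial nitrogen on C5 pushing mildly against axial hydrogens on the ring, though the atom was small and its aryl group could rotate outward. Distorting the ring, it reasoned, splayed this group away, releasing part of that strain and trimming both the barrier and the end energy. Against this it set the methyl on C9 and the hydroxyl on C8, which sat gauche to each other and which it mistakenly thought were pressed together if the C8-C9 torsion flattened on the way up (flattening the ring there moves this trans pair apart), and on that mistaken premise it pushed the barrier back towards the parent value. It then noted that N4 and O1 lay cis across the ring, and that a twist-boat could bring them together for a weak hydrogen bond in the gas phase, in either direction. The nitrogen was a poor acceptor, its lone pair delocalised into the aromatic ring, so it counted only a partial gain in the end form. It therefore committed to a barrier just under the parent value and a twist-boat somewhat under the parent's as well.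

Now the calculation. Gas-phase electronic energy is meant, measured from the starting form, unless said otherwise. Leaving the chair takes a barrier of 10.5 kcal/mol in electronic energy, and a barrier of 11.6 kcal/mol in free energy at 298 K, low modes treated after Grimme. The path started from one initial conformer. The forecast of 10.5 kcal/mol for the barrier in electronic energy met the computed value. The second minimum sits 5.3 kcal/mol above the first in electronic energy. On the end minus the start in electronic energy the forecaster named 4.5 kcal/mol, which is 0.8 kcal/mol too low. The free energy of the step at 298 K comes to 6.5 kcal/mol. That leaves 5.2 kcal/mol in electronic energy for the reverse step. The atoms to watch along the path are the hydroxyl hydrogen and the amino nitrogen, the pair the forecaster singled out. H1···N4 stands at 2.6 Å at the top, against 4.5 Å in the chair and 2.1 Å in the twist-boat. The ring as a whole gives the second reading. At the top the ring's puckering amplitude comes to 0.58 Å; it is 0.56 Å in the chair and 0.75 Å in the twist-boat. The potential imitates ωB97M-V in def2-TZVPD. Whether this chair is the lower of the two was not computed. Other ways out of this chair, and the other chair, were not computed.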